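Looking at `C[Si](C)(C)[C:6]1=[CH:1][CH:4]=[CH:8][CH2:7][S:5]1>>C[Si](C)(C)[C:6](/[CH:1]=[CH:4]\[CH:8]=[CH2:7])=[S:5]`, how high is the barrier, and what does the transition state look like?

The forecaster thought at first sight that the carbon-sulfur double bond on the right would be a weak one. Keep that thought in mind while we read the drawing slowly, as it is the best place to begin. On the left stands a six-membered ring that holds one sulfur atom. Walk around it and you pass S5, C6, C1, C4, C8 and C7, and then you are back at S5. C6 carries the trimethylsilyl group and has its double bond to C1. C4 and C8 share the other double bond of the ring, and C7 is the saturated carbon, joined to S5 by a single bond. Now look to the right. Both sides hold the same atoms, and the trimethylsilyl group stays on C6. The link between S5 and C7 is gone, and C7 has become a methylene end. Comparing the two drawings bond by bond, S5-C7 breaks, while S5-C6, C7-C8 and C4-C1 each rise to a double bond. C8-C4 and C1-C6 each drop to a single bond.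

The step drawn here, read from left to right, is a six-electron ring opening of a 2H-thiopyran, in which the bond from sulfur to the saturated ring carbon breaks, to an open-chain thiocarbonyl compound with a cis middle double bond.

Let us follow the forecaster a little further from here. The forecaster reasoned that exchanging a ring with two carbon-carbon double bonds and a sulfur-carbon single bond for an open chain with that weak double bond would cost energy. It expected the step to be clearly uphill in free energy. The forecaster concluded that an uphill step would have a late transition state. It expected the breaking ring bond to be already stretched at that point. The forecaster reasoned that this bond would have to stretch before the new double bonds formed. It expected the barrier to stand above the reaction free energy since the step would be uphill.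

Now we can turn to the calculation, and I would take the geometry ahead of the energies. How far does the ring bond stretch? Along the path, the computed structures show an S5-C7 distance of 1.83 Å at the reactant end of the path and then an S5-C7 distance of 2.67 Å at the transition state. The forecast of 2.40 Å for S5-C7 came out 0.27 Å too short.

Next come the electrons around that stretched bond. The charges are IAO charges and the bond orders are of Wiberg's kind, in the IAO basis, at B3LYP-D3(BJ)/def2-SVP. The path starts one end of the breaking bond with a charge of 0.16 e on S5 at the reactant end of the path and brings it to a charge of -0.05 e on S5 at the transition state. The other end starts with a charge of -0.32 e on C7 at the reactant end of the path and arrives at a charge of -0.22 e on C7 at the transition state.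

What about the bonds themselves at that point on the path? The breaking bond shows an S5-C7 bond order of 0.27. Beside it, the optimised structure has an S5-C6 bond order of 1.58 and a C7-C8 bond order of 1.61. The remaining bonds of the old ring show a C4-C1 bond order of 1.49, a C8-C4 bond order of 1.30 and a C1-C6 bond order of 1.32. S5-C7 has made 79% of its change in bond order. The blind forecast that the transition state would be late holds: the transition state is late.

That leaves the energies, and your question of how high the climb is. Energies are given in free energy (low modes after Grimme, 1 M) at ωB97M-V/def2-TZVP//B3LYP-D3(BJ)/def2-SVP in the gas phase and a barrier is counted from the minimum at the reactant end of the path, unless something else is named. The path runs in one stage. The whole step from ring to chain comes to a reaction energy of 27.3 kcal/mol in free energy (low modes after Grimme, 1 M) between the minima at the two ends of the path at ωB97M-V/def2-TZVP//B3LYP-D3(BJ)/def2-SVP in the gas phase. Does a polar medium touch the barrier? The barrier, counted from the reactant at its lowest located minimum, moves by 0.4 kcal/mol on the way from the gas phase into the SMD (solvation model based on density) continuum model of acetonitrile, at B3LYP-D3(BJ)/def2-SVP, in electronic energy: the two values count as about the same. Here is the climb itself across the methods. With the saddle point and the minima on both sides kept as optimised at B3LYP-D3(BJ)/def2-SVP, the barrier in free energy (low modes after Grimme, 1 M) above the minimum at the reactant end of the path in the gas phase comes to 23.7 kcal/mol at B3LYP-D3(BJ)/def2-SVP, 24.1 kcal/mol at B3LYP/6-31G(d), 29.2 kcal/mol at M06-2X/6-311+G(d,p), 30.6 kcal/mol at M06-2X/def2-TZVP and 31.6 kcal/mol at ωB97M-V/def2-TZVP. The blind forecast of 28.0 kcal/mol for the barrier in free energy (low modes after Grimme, 1 M) above the minimum at the reactant end of the path at ωB97M-V/def2-TZVP//B3LYP-D3(BJ)/def2-SVP in the gas phase came out 3.6 kcal/mol too low.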